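How far along its path does the saddle point of this step lie, and where does that put it among its like?

Let us begin with what the drawing itself gives us: `c1ccc(O[C:2]([CH:7]=[C:4]=[O:8])=[O:1])cc1.C[C:3]#[C:5]C>>C[c:3]1[o:1][c:2](Oc2ccccc2)[cH:7][c:4](=[O:8])[c:5]1C`.

Take the molecule `[O:8]=[C:4]=[CH:7][C:2](=[O:1])Oc1ccccc1` and walk along its reacting atoms. C2 carries a phenoxy group through a single bond to oxygen, and it is doubly bonded to O1, so C2 is the carbonyl carbon of a phenyl ester. Next to C2 stands C7, which bears one hydrogen. C7 is doubly bonded to C4, and C4 is doubly bonded to O8, so the run C7, C4, O8 is the ketene unit. C4 has just these two neighbours. The other molecule, `C[C:3]#[C:5]C`, is a four-carbon alkyne: C3 and C5 are joined by a triple bond, and each of these two carbons carries one methyl group. Neither alkyne carbon bears a hydrogen. As drawn, the two ends of this alkyne are alike, and only the labels tell C3 from C5.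

The step drawn here, read from left to right, is a [4+2] cycloaddition of an alpha-oxoketene with an alkyne to a 4H-pyran-4-one.

Now the bonds, one at a time. Two new bonds form, and each joins one molecule to the other. O1-C3 forms between the carbonyl oxygen and one alkyne carbon. C4-C5 forms between the ketene carbon and the other alkyne carbon. Inside the former ketene and ester chain the drawn bonds then rearrange: O1-C2 drops to a single bond, C7-C4 drops to a single bond, and C2-C7 rises to a double bond. C3-C5, the triple bond of the alkyne, drops to a double bond.

Read the result off the product, `C[c:3]1[o:1][c:2](Oc2ccccc2)[cH:7][c:4](=[O:8])[c:5]1C`. Its ring has six members; going round, they are O1, C2, C7, C4, C5 and C3. Each group has kept its carbon: the phenoxy group sits on C2, the hydrogen on C7, and a methyl group on each of C3 and C5. C4 carries O8 as the carbonyl oxygen of the ring, and O1 is now the ring oxygen, bonded to both C2 and C3.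

How far a bond has come means the share that it has made of its change in Wiberg bond order between the path's two ends; energies are electronic, at B3LYP-D3(BJ)/def2-SVP, in the gas phase, counted from the complex of the two partners. 22.2 kcal/mol up to the saddle point, -40.4 kcal/mol from end to end of the path. The saddle point has O1-C3 at 2.41 Å (bond order 0.10) and C4-C5 at 1.80 Å (bond order 0.55). On the mean the two forming bonds have come 31% of their way at the saddle point; the 102 steps of its class computed alike show a median of 24%, eight of ten between 15% and 27%: this step lies over the upper end of that span. Halved at the median of their reaction energies, -58.8 kcal/mol, these steps show a median of 21% at the saddle points of the more downhill half and of 26% in the other half: in this class the bonds have come less far at the saddle points of the more downhill steps; this step is of the less downhill half. Beside two other classes computed alike, from the most downhill on, each with its median reaction energy and the median of how far the bonds have come at its saddle points: this step's own class, 102 steps: -58.8 kcal/mol, 24%; 53 steps of the kind a transfer of two hydrogens from an amine borane to an imine: -19.8 kcal/mol, 38%; 70 steps of the kind a 1,5-electrocyclisation of a vinyldiazo compound to a 3H-pyrazole: -2.4 kcal/mol, 41%. Of every 100 steps of this step's class 0 have the bond in O1-C3's place further along at the saddle point, 81 the one in C4-C5's place, and in 19 the two are level or no call can be made; in this step C4-C5 is the further along. Within 9 points of the median of this step's class: there lie eight of ten or more of its steps, and so much a next step of the class has to allow for; less far the more downhill that next step is. At the more reliable ωB97M-V/def2-TZVP the median reaction energy for the 1,5-electrocyclisation of a vinyldiazo compound to a 3H-pyrazole would be about -9 kcal/mol in place of -2.4 kcal/mol.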